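The forecaster saw the two structures of one step and the bonds that change in it, and it saw no number of the calculation. The step as drawn is `Fc1c(F)c(F)c([C:6]2=[CH:5][CH:2]=[CH:3][C@H:4]2[SiH3:1])c(F)c1F>>Fc1c(F)c(F)c([C:6]2=[CH:4][C@H:3]([SiH3:1])[CH:2]=[CH:5]2)c(F)c1F`. In the reactant a five-membered carbon ring carries the silyl group on C4 and the pentafluorophenyl group on C6, and C4 has C3 and C6 as its ring neighbours. The bond Si1-C4 breaks and the new bond Si1-C3 forms. In the ring, C4-C6 rises to a double bond, C5-C6 drops to a single bond, C2-C5 rises to a double bond and C3-C2 drops to a single bond.

As drawn, from left to right, this step is a [1,5]-sigmatropic shift of a silyl group around a cyclopentadiene ring.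

The forecaster pictured the silicon atom bridging C4 and C3 at the saddle point, with the ring carbons sharing a delocalized electron cloud. It reasoned that a large, diffuse bonding orbital would let silicon hold partial bonds to two carbons at once. The forecaster reasoned that the migrating silyl group would carry some positive character at the saddle point. It thought that the pentafluorophenyl group on C6 would stabilize the negative charge left on the ring, and that this should lower the barrier relative to an unsubstituted ring. Both sides would keep a conjugated diene on the aryl ring, so the forecaster expected a step close to thermoneutral. It concluded that the two partial silicon-carbon bonds should be stretched alike, and that the transition state should stand centrally between reactant and product. The forecaster guessed one figure for the barrier and one length for both partial bonds.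

The calculation comes in at this point, and the level is ωB97M-V/def2-TZVP//B3LYP-D3(BJ)/def2-SVP in the gas phase and the energies are given in enthalpy, unless something else is named; a barrier is counted from the reactant at its lowest located minimum. The path has a single stage, with a single imaginary frequency of 353i cm-1 at its saddle point. Between the two ends of that path the calculation places a reaction energy of 0.7 kcal/mol in enthalpy between the separate, relaxed molecules of the two sides at ωB97M-V/def2-TZVP//B3LYP-D3(BJ)/def2-SVP in the gas phase.

The surrounding medium is the next thing to ask about, with a polar and a nonpolar continuum as the two cases. Going from the gas phase to the SMD (solvation model based on density) continuum model of acetonitrile at B3LYP-D3(BJ)/def2-SVP, in electronic energy, moves the barrier, counted from the reactant at its lowest located minimum, by 0.8 kcal/mol, which counts as about the same. Going from the gas phase to the SMD (solvation model based on density) continuum model of toluene at B3LYP-D3(BJ)/def2-SVP, in electronic energy, moves the barrier, counted from the reactant at its lowest located minimum, by 0.4 kcal/mol, which counts as about the same.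

How high, then, is the barrier in the gas phase? The barrier in enthalpy above the reactant at its lowest located minimum in the gas phase, always with the saddle point and the minima on both sides as optimised at B3LYP-D3(BJ)/def2-SVP, comes to 14.0 kcal/mol at B3LYP-D3(BJ)/def2-SVP, 11.5 kcal/mol at M06-2X/6-31G(d), 13.8 kcal/mol at ωB97X-D/6-311+G(d,p), 13.6 kcal/mol at ωB97X-D/def2-SVP and 12.0 kcal/mol at ωB97M-V/def2-TZVP. On the height of this step, the blind forecast of 14.0 kcal/mol for the barrier in enthalpy above the reactant at its lowest located minimum at ωB97M-V/def2-TZVP//B3LYP-D3(BJ)/def2-SVP in the gas phase was 2.0 kcal/mol too high, which counts as a hit.

The geometry of the saddle point comes next, and the two ends of the path give the frame for it. The reactant has Si1-C4 at 1.92 Å at the reactant end of the path, and the other side has Si1-C3 at 1.92 Å at the product end of the path. The optimised saddle point has Si1-C3 at 2.16 Å at the transition state; the forecast of 2.25 Å for Si1-C3 was 0.09 Å too long, which counts as a hit. For the bond that breaks, the same structure has Si1-C4 at 2.16 Å; the forecast of 2.25 Å for Si1-C4 was 0.09 Å too long, which counts as a hit. Si1-C3 at the transition state, 2.16 Å, and Si1-C4, 2.16 Å, are about the same.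

How far the bonds have come is a question of bond order, and by bond order is meant the Wiberg bond order in the IAO basis, by charge the IAO charge, at B3LYP-D3(BJ)/def2-SVP. The two bonds to silicon show an Si1-C3 bond order of 0.42 at the transition state and an Si1-C4 bond order of 0.42. The ring bonds come in two pairs. One pair shows a C4-C6 bond order of 1.29 and a C2-C5 bond order of 1.47. The other pair shows a C3-C2 bond order of 1.32 and a C5-C6 bond order of 1.37.

The motion across the saddle point divides between the two bonds to silicon: Si1-C3 makes up 52% of the stretching of the two forming and breaking bonds in the imaginary mode, and Si1-C4 makes up 48% of the stretching of the two forming and breaking bonds in the imaginary mode. In terms of bond order, Si1-C3 has made 50% of its change in bond order at the transition state, and Si1-C4 has made 50% of its change in bond order. On average the two forming and breaking bonds stand at 50% of their change in bond order. As for the position of the saddle point along the path, the blind forecast that the transition state would be central holds: the saddle point is central.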